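You asked what travels in this step, so take it as drawn: `[Pd+:3]([c:1]1ccsc1/C=C1/C(NC(=O)S1)=O)(<-[OH:6][B-:4]1([c:2]2ccc(cc2)F)OCCO1)<-[P:5](c1ccccc1)(c1ccccc1)c1ccccc1>>[Pd:3](<-[P:5](c1ccccc1)(c1ccccc1)c1ccccc1)(<-[OH:6][B:4]1OCCO1)([c:2]1ccc(F)cc1)[c:1]1c(scc1)/C=C1/C(NC(S1)=O)=O`

Start at the far end, in the thiazolidinedione ring, where a nitrogen carrying hydrogen sits between the carbonyl groups and a sulfur closes the ring. An exocyclic double bond leads to a methine carbon, which sits on a thiophene, and the neighbouring thiophene carbon, C1, carries Pd3. The phosphine is triphenylphosphine, bound through P5. Pd3 also holds O6, a hydroxyl oxygen attached to B4. Around B4 sit a glycol-derived ring and a para-fluorophenyl group attached through C2, and that aryl group is the traveller. The change drawn is a transmetalation from boron to palladium. The drawing puts a plus charge on Pd3 and a minus charge on B4 at the start, and neither charge appears at the end. The source of energies and coordinates is OrbMol v2, which is a neural network potential. In the end form, Pd3 holds C1, C2 and P5, and O6 still links it to B4 in its glycol ring. The bond Pd3-C2 is completed, and C2-B4 is lost.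

Where does C2 sit before it moves? The drawing leaves it out, but C2 bridges B4 and Pd3 from the start. How does that bridge open? Pd3-C2 goes from 2.33 Å through 2.14 Å at the saddle point to 2.04 Å. In the form it leaves C2-B4 is 1.64 Å, at the transition state 1.98 Å. Does the thiophene carbon on the metal stir? Pd3-C1 keeps the value 1.97 Å from start to end. What does O6 do while the aryl group crosses? Pd3-O6 is 2.11 Å in the form it leaves and 2.16 Å in the transition state. What happens at boron as it lets go? At the saddle point the sum of the three oxygen-boron-oxygen angles at B4 comes to 341°; it is 325° in the form it leaves and 360° in the form it reaches. How do the atoms around the metal arrange themselves? At the saddle point the four atoms on Pd3 pair off, C2 across from P5 and O6 across from C1. The angle P5-Pd3-C2 runs from 178° in the transition state to 176° in the form it reaches. The potential was fitted to ωB97M-V with def2-TZVPD.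

What does the crossing cost? Barriers start from the starting form, as gas-phase electronic energy. The aryl group passes through a saddle point 10.2 kcal/mol above the start. The path was traced from a single initial conformer. The end form faces a return barrier of 14.1 kcal/mol. The second minimum sits 3.9 kcal/mol below the first. This is a single step of the cycle, from a complex taken as formed.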